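When the ketene `O=[C:3]=[CH:5]Br` meets the aldehyde `COC([CH:2]=[O:4])OC`, which bonds change, and how high is the barrier?

Start with what is drawn. In the ketene, C3 carries a doubly bonded oxygen and is joined by a double bond to C5, and C5 carries the bromine and one hydrogen. In the aldehyde, C2 carries O4 by a double bond, one hydrogen and a dimethoxymethyl group. The product is `COC(OC)[C@@H:2]1[O:4][C:3](=O)[C@H:5]1Br`, which holds a four-membered ring. The ring runs through C2, C5, C3 and O4, with C3 keeping its doubly bonded oxygen, C5 keeping the bromine and C2 keeping the dimethoxymethyl group. So C5-C2 forms and C3-O4 forms, while C5-C3 drops to a single bond and C2-O4 drops to a single bond.

What would one expect from these structures alone? The forecaster reasoned that C3 would be strongly electrophilic, with its cumulated double bond and the inductive pull of the bromine. O4 would be the natural nucleophile through its lone pairs. C5 and C2 were both expected to be electron-poor carbons, a mistaken premise in the case of C5, which is the ketene's electron-rich, nucleophilic carbon. On that premise, the forecaster thought they would bond only once the ketene fragment was enolate-like and C2 was cationic in character. So C3-O4 was expected to change first, with C5-C2 closing afterwards. The forecaster pictured two stages through a single saddle. The transition state would be central by the overall degree of bonding, with one bond largely made and the other barely begun. For the height, the forecaster argued that the ketene would have to bend and that closed-shell repulsion would have to be overcome; it thought the bromine and the dimethoxymethyl group would ease the climb somewhat.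

Now turn to the calculation. The level is B3LYP-D3(BJ)/def2-SVP in the gas phase and the energies are given in electronic energy, unless something else is named; a barrier is counted from the complex of the two partners. The charges are IAO charges and the bond orders are of Wiberg's kind, in the IAO basis.

Let us walk along the path from the reactant end. The pairs to watch are C5 with C2 and C3 with O4. At 2% of the stretch of the path in which the bonds change the electronic energy at B3LYP-D3(BJ)/def2-SVP in the gas phase is 11.1 kcal/mol above the complex of the two partners, with C5-C2 at 2.57 Å (bond order 0.06), C3-O4 at 2.35 Å (0.06).

Where does the transition state lie? The transition state comes at 31% of the stretch of the path in which the bonds change. On its position, the blind forecast that the transition state would be central does not hold: judged by how far the bond changes have come, the transition state is early.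

How high is that saddle? The climb comes out as a 20.3 kcal/mol barrier in electronic energy above the complex of the two partners at B3LYP-D3(BJ)/def2-SVP in the gas phase. Beside it stands a 21.8 kcal/mol barrier in electronic energy above the complex of the two partners at ωB97M-V/def2-TZVP//B3LYP-D3(BJ)/def2-SVP in the gas phase. The blind forecast of 26.0 kcal/mol for the barrier in electronic energy above the complex of the two partners at B3LYP-D3(BJ)/def2-SVP in the gas phase came out 5.7 kcal/mol too high.

How do the two forming bonds compare at the saddle? At the transition state, C3-O4 and C5-C2 are about equally far along. C3-O4 reaches half of its change at 40% of the stretch of the path in which the bonds change, and C5-C2 reaches half of its change at 41% of that stretch. As for the sequence, the blind forecast that C3-O4 would change before C5-C2 along the path stays open: the calculation does not settle it.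

Past the saddle, look once more at the same two pairs of atoms. At 76% of the stretch of the path in which the bonds change the electronic energy at B3LYP-D3(BJ)/def2-SVP in the gas phase is 8.3 kcal/mol below the complex of the two partners, with C5-C2 at 1.65 Å (bond order 0.91), C3-O4 at 1.41 Å (0.93). The blind forecast that the path would run in two stages does not hold: the path has a single stage.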